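Notes to self on the carbamoyl shift `[H]/[N:4]=[N:5]/N(C)[O:9][C:2](N)=O>>[H]/[N:4]=[N+:5](/N(C)[O-:9])[C:2](N)=O`. Start from what is drawn. In the reactant `[H]/[N:4]=[N:5]/N(C)[O:9][C:2](N)=O`, C2 is a carbonyl carbon that carries an amino group and is bonded to O9. O9 sits on a nitrogen that also bears a methyl group, and that same nitrogen is bonded to N5. N5 is double-bonded to N4, which carries a hydrogen. In the product `[H]/[N:4]=[N+:5](\[C:2](N)=O)N(C)[O-:9]`, the carbamoyl group stands on N5, which now has a formal positive charge, and O9 is left with a formal negative charge on the methylated nitrogen. So C2-N5 forms and C2-O9 breaks. The reacting atoms make a ring of four atoms at the transition state: C2, O9, the methylated nitrogen and N5.

What would one expect from the drawings alone? The forecaster reasoned that an acyl transfer goes by addition and then elimination. It would therefore have the lone pair of N5 add to the carbonyl carbon before O9 leaves. From this the forecaster pictured a path in two stages, with a tetrahedral-like region before the oxygen departs. The forecaster argued that a charge-separated product with nothing around to stabilise it should lie above the reactant, so the transition state should come late. On the height, the forecaster thought the four-membered arrangement should align the lone pair poorly with the carbonyl. It reasoned that the amino group on C2 should make that carbon a reluctant electrophile. It also judged N5 to be a weak nucleophile as part of the azo unit, and the separation of charge was expected to add to the cost.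

Now the path itself, from the reactant end. Two conventions to fix for later reading: what follows is electronic energy at B3LYP-D3(BJ)/def2-SVP in the gas phase wherever nothing else is named, with each barrier counted from the minimum at the reactant end of the path. Also, by bond order is meant the Wiberg bond order in the IAO basis, by charge the IAO charge.

The place to look is the top region, where both bonds to C2 can be checked side by side. In the calculation, 75% into the stretch of the path in which the bonds change, the electronic energy at B3LYP-D3(BJ)/def2-SVP in the gas phase stands at 42.1 kcal/mol above the minimum at the reactant end of the path; C2-N5 is 1.82 Å long (bond order 0.44), C2-O9 is 1.88 Å long (0.40). Where exactly is the saddle point? The answer: the transition state comes at 77% of the stretch of the path in which the bonds change. On its position, the blind forecast that the transition state would be late holds: judged by how far the bond changes have come, the transition state is late.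

Next question: which of the two bonds to C2 moves when? Here C2-O9 reaches half of its change at 71% of the stretch of the path in which the bonds change, and C2-N5 reaches half of its change at 73% of that stretch. As to the sequence, the blind forecast that C2-N5 would change before C2-O9 along the path does not hold: along the path C2-O9 and C2-N5 change together. The forecast that the path would run in two stages holds: the path runs in two stages through a single transition state, with no minimum between them.

Then the product end, where the thing to check is what remains between C2 and O9 and how the link to N5 stands. The computed path shows that 99% into the stretch of the path in which the bonds change, the electronic energy at B3LYP-D3(BJ)/def2-SVP in the gas phase stands at 33.7 kcal/mol above the minimum at the reactant end of the path; C2-N5 is 1.54 Å long (bond order 0.76), C2-O9 is 2.35 Å long (0.06).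

Finally the height of the climb. The path's own top corresponds to a barrier of 42.2 kcal/mol in electronic energy above the minimum at the reactant end of the path at B3LYP-D3(BJ)/def2-SVP in the gas phase. A single-point energy on the same geometries yields a barrier of 47.7 kcal/mol in electronic energy above the minimum at the reactant end of the path at ωB97M-V/def2-TZVP//B3LYP-D3(BJ)/def2-SVP in the gas phase. For the barrier height, the blind forecast of 35.0 kcal/mol for the barrier in electronic energy above the minimum at the reactant end of the path at B3LYP-D3(BJ)/def2-SVP in the gas phase was 7.2 kcal/mol too low.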